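In `[c:2]1(c(/C=C/C(=O)c2sccc2)cc(cc1C(C)C)/C=N/Nc1nc2c(cccc2)s1)[O-:5].C[CH2:4][Br:7]>>c1c(/C=N/Nc2nc3c(s2)cccc3)cc(C(C)C)[c:2](c1/C=C/C(c1cccs1)=O)[O:5][CH2:4]C.[Br-:7]`, the negative charge of the substrate sits on O5, which is bonded to the ring carbon C2. Both ring positions next to C2 are substituted: one bears an isopropyl group, the other a vinyl ketone arm that ends in a thiophene ring. The ring position across from C2 carries the hydrazone arm with its benzothiazole. In the bromoethane, the methylene carbon C4 bears a methyl group and Br7. Two bonds change as drawn: O5-C4 forms and C4-Br7 breaks, with bromide as the second product.

As drawn, the step is a displacement of halide from an alkyl halide by an aryloxide.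

The forecaster pictured a backside approach of O5 on C4 with Br7 leaving along a nearly collinear axis. The forecaster reasoned that the charge on oxygen was spread into the ring and on into both conjugated arms. It reasoned that oxygen would have to pull this charge back to reach the transition state. The forecaster concluded that this weak nucleophile should face a raised barrier. The forecaster thought that the two groups beside oxygen would add only a small effect. It expected the methyl group on C4 to add to the barrier as well. The forecaster expected C4-Br7 to be clearly stretched and O5-C4 to stay longer than the finished ether bond.

The neural network potential OrbMol v2 gave the energies and structures. Gas-phase free energy (low modes after Grimme, 298 K, 1 atm) is meant, measured from the two partners' complex, except where stated. The charges and the Wiberg bond orders are those of GFN2-xTB.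

The geometry comes first. The computation returns C4-Br7 at 1.97 Å at the reactant end. The saddle point shows 1.99 Å for O5-C4 and 2.50 Å for C4-Br7 at the saddle point. For the forming bond, the forecast of 2.00 Å for O5-C4 was 0.01 Å too long. The guess of 2.40 Å for C4-Br7 turned out 0.10 Å too short. The ether linkage appears with O5-C4 of length 1.45 Å at the product end of the path.

How far have the bonds changed at the saddle point? The optimised structure has a bond order of 0.33 for O5-C4 at the saddle point, a bond order of 0.49 for C4-Br7 and a bond order of 1.34 for C2-O5.

What of the charge on the two partners? The substrate has given up charge at the transition state, and the bromoethane has taken up charge at the saddle point.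

How high is the step? The computation gives a barrier of 21.7 kcal/mol. The blind guess of 22.0 kcal/mol for the barrier turned out 0.3 kcal/mol too high. The path was traced from one starting conformer. The potential imitates ωB97M-V/def2-TZVPD.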